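Question: for the rearrangement `Br[C:8]([CH2:4][O:5][CH:3]=[CH2:9])=[CH2:2]>>Br[C:8](=[CH2:4])[CH2:2][CH2:9][CH:3]=[O:5]`, how high is the barrier at each level applied to it, and how does each of these levels shift it against the level of the geometry?

At the saddle point the reacting atoms C9, C3, O5, C4, C8 and C2 form a ring of six atoms, in a chair shape. The reactant `[CH2:9]=[CH:3][O:5][CH2:4][C:8](=[CH2:2])Br` is an open chain in which O5 links the vinyl group C3, C9 to the methylene C4. C4 is attached to C8, and C8 bears the bromine atom and the methylene end C2. Between the two chain ends, C9-C2 forms. Across the ring, O5-C4 breaks. C3-O5 rises to a double bond, and so the aldehyde group of `[CH2:4]=[C:8](Br)[CH2:2][CH2:9][CH:3]=[O:5]` appears. C4-C8 rises to a double bond as well. C9-C3 drops to a single bond, and C8-C2 drops to a single bond. The bromine atom stays on C8 throughout.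

The saddle point and the minima on both sides were optimised at B3LYP-D3(BJ)/def2-SVP; every other level is a single point on those geometries. One convention comes ahead of the energies: unless something else is named, an energy here is an electronic energy at B3LYP-D3(BJ)/def2-SVP in the gas phase, and a barrier is counted from the reactant at its lowest located minimum.

What does each level give for the climb to the chair? In answer, on the geometries optimised at B3LYP-D3(BJ)/def2-SVP, the saddle point's and those of the minima on both sides, the barrier in electronic energy above the reactant at its lowest located minimum in the gas phase comes to 28.7 kcal/mol at B3LYP-D3(BJ)/def2-SVP, 29.0 kcal/mol at B3LYP/6-31G(d), 31.6 kcal/mol at B3LYP/def2-SVP, 26.1 kcal/mol at B3LYP-D3(BJ)/6-31G(d), 34.7 kcal/mol at ωB97X-D/def2-SVP and 33.4 kcal/mol at ωB97X-D/def2-TZVP.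

What does each level give for the reaction energy? At the level of the geometries the calculation finds a reaction energy in electronic energy between the separate, relaxed molecules of the two sides at B3LYP-D3(BJ)/def2-SVP in the gas phase that comes to -18.6 kcal/mol. The single points with the triple-zeta basis set yield a reaction energy in electronic energy between the separate, relaxed molecules of the two sides at ωB97X-D/def2-TZVP//B3LYP-D3(BJ)/def2-SVP in the gas phase that comes to -19.4 kcal/mol.

Now the shifts against the level of the geometries, level by level. To begin, in electronic energy in the gas phase, the change from B3LYP-D3(BJ)/def2-SVP to B3LYP/6-31G(d)//B3LYP-D3(BJ)/def2-SVP moves the barrier, counted from the reactant at its lowest located minimum, by 0.4 kcal/mol, which counts as about the same. With the dispersion term kept, in electronic energy in the gas phase, the change from B3LYP-D3(BJ)/def2-SVP to B3LYP-D3(BJ)/6-31G(d)//B3LYP-D3(BJ)/def2-SVP lowers the barrier, counted from the reactant at its lowest located minimum, by 2.6 kcal/mol. Next, in electronic energy in the gas phase, the change from B3LYP-D3(BJ)/def2-SVP to ωB97X-D/def2-SVP//B3LYP-D3(BJ)/def2-SVP raises the barrier, counted from the reactant at its lowest located minimum, by 6.0 kcal/mol. Then, in electronic energy in the gas phase, the change from B3LYP-D3(BJ)/def2-SVP to ωB97X-D/def2-TZVP//B3LYP-D3(BJ)/def2-SVP raises the barrier, counted from the reactant at its lowest located minimum, by 4.7 kcal/mol. As for the dispersion term itself, at B3LYP-D3(BJ)/def2-SVP, in electronic energy, the D3(BJ) dispersion term lowers the barrier, counted from the reactant at its lowest located minimum, by 3.0 kcal/mol.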